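`C[N+:9](=[CH2:5])[C-:3](CC#N)[CH:8]=[C:10](C)[CH3:7]`

H7-C5 has to be made and H7-C7 has to be broken, and both belong to this reaction: `C[N+:9](=[CH2:5])[C-:3](CC#N)[CH:8]=[C:10](C)[CH3:7]>>C[N:9]([CH3:5])/[C:3](CC#N)=[CH:8]\[C:10](C)=[CH2:7]`. The step drawn here, read from left to right, is a [1,6] shift of hydrogen from a methyl group, cis to the dipole on the far carbon of the vinyl group, to the methylene end of a vinyl azomethine ylide, giving an N-methyl-1-aminodiene. In the reactant, N9 carries the positive formal charge and bears a methyl group, a double bond to the methylene carbon C5, and a single bond to C3. C3 carries the negative formal charge and bears a cyanomethyl group as well as N9 and C8. C8 bears one hydrogen and a double bond to C10. C10 bears a methyl group and C7, the methyl carbon that holds H7. C5 and C7 are the two ends of a six-atom chain running through N9, C3, C8 and C10. In the product, the former H7 sits on C5, which is now a methyl group on N9, and neither N9 nor C3 carries a formal charge. N9-C5 drops to a single bond, C8-C3 rises to a double bond, C10-C8 drops to a single bond, and C7-C10 rises to a double bond, leaving C7 as a methylene end. Both barriers are electronic energies in the gas phase, counted from the reactant at its lowest located minimum, on geometries from B3LYP-D3(BJ)/def2-SVP. At B3LYP/def2-SVP this step's barrier is 7.9 kcal/mol, at B3LYP-D3(BJ)/def2-SVP 7.2 kcal/mol: a move by -0.7 kcal/mol. For that change the class's median is -1.5 kcal/mol over 127 steps computed alike; eight of ten lie between -2.2 kcal/mol and -0.2 kcal/mol; this step lies inside that span. What carries over to a next step computed alike is the barrier at B3LYP/def2-SVP plus the class's median, with an allowance of 1.3 kcal/mol, as an estimate of the barrier at B3LYP-D3(BJ)/def2-SVP: it held in eight of ten or more of these steps. This step itself: 7.9 kcal/mol at B3LYP/def2-SVP against 7.2 kcal/mol at B3LYP-D3(BJ)/def2-SVP, 0.7 kcal/mol apart; with the median added 6.4 kcal/mol, 0.8 kcal/mol apart: within the allowance; here the barrier at B3LYP/def2-SVP taken as it is lies nearer than the sum. The 127 steps counted include this step.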